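Barrier notes, sulfine plus alkyne. Start from the drawing: `[CH2:7]=[S+:8][O-:4].c1cc(C[C:5]#[CH:2])co1>>c1cc(C[C:5]2=[CH:2][CH2:7][S:8][O:4]2)co1`. In the left partner, C7 is a bare methylene end, doubly bonded to S8, and S8 carries O4, with a formal plus on sulfur and a formal minus on oxygen. In the right partner, C2 is the terminal alkyne carbon with its one hydrogen, and C5, the inner alkyne carbon, carries a methylene linker that leads to a furan ring. The furan ring looks the same on both sides of the arrow. Two bonds form, C7-C2 and O4-C5. C7-S8 drops to a single bond, and C2-C5 is drawn triple on the left and double on the right. The drawn product has a five-membered ring.

The step drawn here, read from left to right, is a 1,3-dipolar cycloaddition of a sulfine (a thiocarbonyl oxide) to an alkyne.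

How high is the climb to the saddle point? Which kind of energy goes with that number, and from which zero is it counted? How far does the number move when either one changes?

Baseline for these notes: unless the sentence names something else, read every energy as electronic energy at ωB97M-V/def2-TZVP on geometries from B3LYP-D3(BJ)/def2-SVP in the gas phase and every barrier as measured from the separated molecules. The calculation gives a 19.9 kcal/mol barrier in electronic energy above the separated molecules at ωB97M-V/def2-TZVP//B3LYP-D3(BJ)/def2-SVP in the gas phase.

Now the kinds of energy, one at a time. Zero-point energy comes in first, and the step then has a 21.0 kcal/mol barrier in electronic energy with zero-point energy above the separated molecules at ωB97M-V/def2-TZVP//B3LYP-D3(BJ)/def2-SVP in the gas phase. Enthalpy is next, with a 20.5 kcal/mol barrier in enthalpy above the separated molecules at ωB97M-V/def2-TZVP//B3LYP-D3(BJ)/def2-SVP in the gas phase. Free energy comes after that, and here the step has a 32.9 kcal/mol barrier in free energy (harmonic, 1 atm) above the separated molecules at ωB97M-V/def2-TZVP//B3LYP-D3(BJ)/def2-SVP in the gas phase.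

The treatment of low modes after Grimme gives each vibration an entropy between that of a harmonic oscillator and that of a free rotor, closer to the rotor the softer the vibration, while zero-point energy and enthalpy stay harmonic. With that treatment the step has a 33.6 kcal/mol barrier in free energy (low modes after Grimme, 1 atm) above the separated molecules at ωB97M-V/def2-TZVP//B3LYP-D3(BJ)/def2-SVP in the gas phase.

The standard state is the remaining switch. The harmonic case then comes to a 31.0 kcal/mol barrier in free energy (harmonic, 1 M) above the separated molecules at ωB97M-V/def2-TZVP//B3LYP-D3(BJ)/def2-SVP in the gas phase. The Grimme case comes to a 31.7 kcal/mol barrier in free energy (low modes after Grimme, 1 M) above the separated molecules at ωB97M-V/def2-TZVP//B3LYP-D3(BJ)/def2-SVP in the gas phase.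

From where is the climb counted? Up to here the zero has been the separated molecules. The two partners also form a complex, a minimum at the reactant end of the path, and from that minimum the step has a 23.7 kcal/mol barrier in electronic energy above the complex of the two partners at ωB97M-V/def2-TZVP//B3LYP-D3(BJ)/def2-SVP in the gas phase. The same saddle point also carries a 26.2 kcal/mol barrier in free energy (low modes after Grimme, 1 atm) above the complex of the two partners at ωB97M-V/def2-TZVP//B3LYP-D3(BJ)/def2-SVP in the gas phase. Counted from the complex of the two partners the barrier in electronic energy at B3LYP-D3(BJ)/def2-SVP in the gas phase is 5.8 kcal/mol higher than counted from the separated molecules. Keep basis-set superposition in mind: with a double-zeta basis, partners that sit close use each other's basis functions, so the complex and the saddle point both come out a few kcal/mol too low relative to the separated molecules.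

Where does the step lead? The path ends with a reaction energy that comes to -51.4 kcal/mol in electronic energy between the minima at the two ends of the path at ωB97M-V/def2-TZVP//B3LYP-D3(BJ)/def2-SVP in the gas phase. The geometry method gives a reaction energy that comes to -62.6 kcal/mol in electronic energy between the minima at the two ends of the path at B3LYP-D3(BJ)/def2-SVP in the gas phase.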